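Student: For `c1ccc([C:5]#[N+:1][S-:3])cc1.c1cc(C[C:8]#[CH:2])co1>>c1ccc(-[c:5]2[n:1][s:3][c:8](Cc3ccoc3)[cH:2]2)cc1`, how much does the barrier depend on the level of theory?

Tutor: Start with the bonds. C5-C2 and S3-C8 are the two that form, and no bond breaks as drawn. C5-N1 and C2-C8 are triple bonds on the left and ring bonds on the right. The phenyl group stays on C5, and the methylene group carrying the furan stays on C8. The product has a five-membered ring of C5, N1, S3, C8 and C2. The step drawn here, read from left to right, is a 1,3-dipolar cycloaddition of a nitrile sulfide to an alkyne.

The saddle point and the minima on both sides were optimised at B3LYP-D3(BJ)/def2-SVP, and each other level is a single point on those structures. Three questions are open. How high is the barrier at each level? How far does each value stand from the one at the level of the optimisation? What does each level give for the reaction energy?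

Unless the sentence names something else, read every energy as electronic energy at B3LYP-D3(BJ)/def2-SVP in the gas phase and every barrier as measured from the separated molecules. Our starting point is a barrier that comes to 6.7 kcal/mol in electronic energy above the separated molecules at B3LYP-D3(BJ)/def2-SVP in the gas phase. The same step carries a -81.4 kcal/mol reaction energy in electronic energy between the separate, relaxed molecules of the two sides at B3LYP-D3(BJ)/def2-SVP in the gas phase.

Now the single points, beginning with the level whose basis set is that of the optimisation. The calculation arrives at a barrier that comes to 6.2 kcal/mol in electronic energy above the separated molecules at PBE0-D3(BJ)/def2-SVP//B3LYP-D3(BJ)/def2-SVP in the gas phase. With B3LYP-D3(BJ)/def2-SVP as the reference, PBE0-D3(BJ)/def2-SVP//B3LYP-D3(BJ)/def2-SVP moves the barrier, counted from the separated molecules, by no more than 0.5 kcal/mol, in electronic energy in the gas phase: the two values count as about the same. For the same step it also gives a -92.0 kcal/mol reaction energy in electronic energy between the separate, relaxed molecules of the two sides at PBE0-D3(BJ)/def2-SVP//B3LYP-D3(BJ)/def2-SVP in the gas phase.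

Stay with that functional and take the next basis set. This single point yields a barrier that comes to 8.0 kcal/mol in electronic energy above the separated molecules at PBE0-D3(BJ)/def2-TZVP//B3LYP-D3(BJ)/def2-SVP in the gas phase. With B3LYP-D3(BJ)/def2-SVP as the reference, PBE0-D3(BJ)/def2-TZVP//B3LYP-D3(BJ)/def2-SVP gives a barrier, counted from the separated molecules, that is 1.3 kcal/mol higher, in electronic energy in the gas phase. Beside it stands a -90.7 kcal/mol reaction energy in electronic energy between the separate, relaxed molecules of the two sides at PBE0-D3(BJ)/def2-TZVP//B3LYP-D3(BJ)/def2-SVP in the gas phase.

Now take another functional, with a basis set of its own. Next comes a barrier that comes to 10.6 kcal/mol in electronic energy above the separated molecules at M06-2X/6-31G(d)//B3LYP-D3(BJ)/def2-SVP in the gas phase. With B3LYP-D3(BJ)/def2-SVP as the reference, M06-2X/6-31G(d)//B3LYP-D3(BJ)/def2-SVP gives a barrier, counted from the separated molecules, that is 3.9 kcal/mol higher, in electronic energy in the gas phase. The same single point delivers a -83.4 kcal/mol reaction energy in electronic energy between the separate, relaxed molecules of the two sides at M06-2X/6-31G(d)//B3LYP-D3(BJ)/def2-SVP in the gas phase.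

One level remains, again with its own functional and basis set. Here the calculation reports a barrier that comes to 12.2 kcal/mol in electronic energy above the separated molecules at ωB97X-D/6-311+G(d,p)//B3LYP-D3(BJ)/def2-SVP in the gas phase. With B3LYP-D3(BJ)/def2-SVP as the reference, ωB97X-D/6-311+G(d,p)//B3LYP-D3(BJ)/def2-SVP gives a barrier, counted from the separated molecules, that is 5.5 kcal/mol higher, in electronic energy in the gas phase. For the step as a whole, it comes with a -83.3 kcal/mol reaction energy in electronic energy between the separate, relaxed molecules of the two sides at ωB97X-D/6-311+G(d,p)//B3LYP-D3(BJ)/def2-SVP in the gas phase.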